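`C[NH:6][NH:3][CH2:2][O:5]N`

Question: what does replacing the methyl group on O5 by an amino group do to the barrier and to the transition state of this four-atom rearrangement?

The amino member is `C[NH:6][NH:3][CH2:2][O:5]N>>C[NH:6][CH2:2][NH:3][O:5]N`, and the methyl member is `C[O:5][CH2:2][NH:3][NH:6]C>>C[O:5][NH:3][CH2:2][NH:6]C`. In both reactants the chain runs N6, N3, C2, O5, with a methyl group on N6 and the varied group on O5. In both products C2 and N3 have exchanged places between N6 and O5. Four bonds change: C2-N6 forms, N3-O5 forms, C2-O5 breaks and N3-N6 breaks, and the four reacting atoms make up a ring at the saddle point. The varied group sits directly on O5, an atom that gives up one bond and takes on another. The N6 side is drawn alike in the two members.

From the structures alone the forecaster pictured O5 as a bridging atom short of electrons at the saddle point. The forecaster reasoned that the lone pair of the amino nitrogen would push up the lone pairs on O5 and make this oxygen a stronger donor toward N3. It reasoned further that the same lone pair could share the positive character of the oxygen, which a methyl group was thought to do only weakly. The forecaster argued that a nitrogen-oxygen bond next to C2-O5 would leave that bond less tightly bound in the reactant. The amino member was therefore expected to have the lower barrier.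

For the energies that answer this, energies are given in electronic energy at B3LYP-D3/TZVP in the gas phase, unless something else is named, and a barrier is counted from the reactant as the data set optimised it on its own. The energies are the RGD1 data set's own, at B3LYP-D3/TZVP; the set assigned each saddle point to its reaction with a trained classifier and reports no path followed from any of them at a DFT level; bond orders and charges are ours, at B3LYP-D3(BJ)/def2-SVP on the data set's geometries. The calculation gives the comparison directly: the barrier in electronic energy at B3LYP-D3/TZVP in the gas phase (above the reactant as the data set optimised it on its own) of the amino member and that of the methyl member lie 0.4 kcal/mol apart, which counts as about the same. On the ranking of the two members: the blind forecast that the amino member would have the lower barrier does not hold: the barrier in electronic energy at B3LYP-D3/TZVP in the gas phase (above the reactant as the data set optimised it on its own) for the methyl member, 84.5 kcal/mol, and that for the amino member, 84.9 kcal/mol, are about the same.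

Now the two saddle points. For what comes next, the charges are IAO charges and the bond orders are of Wiberg's kind, in the IAO basis, at B3LYP-D3(BJ)/def2-SVP on the data set's geometries. The varied group stands on O5. The bonds to ask about are those of this atom, C2-O5 and N3-O5. In the calculation, at the transition state of the amino member, N3-O5 is less advanced than C2-O5, and at the transition state of the methyl member, C2-O5 is further along than N3-O5. Set against the nitrogen-nitrogen bond, at the transition state of the amino member, C2-O5 is further along than N3-N6, and at the transition state of the methyl member, N3-N6 is less advanced than C2-O5. The calculation gives the saddle point lengths of 1.65 Å for C2-N6 and 2.22 Å for N3-O5 and 2.09 Å for C2-O5 and 1.73 Å for N3-N6 at the transition state of the amino member. Its counterpart has lengths of 1.64 Å for C2-N6 and 2.21 Å for N3-O5 and 2.10 Å for C2-O5 and 1.70 Å for N3-N6 at the transition state of the methyl member. Side by side, the two members are about the same in the C2-N6 distance, the N3-O5 distance, the C2-O5 distance, the charge on C2 and the charge on N3, all at the transition state. On the atom that carries the varied group, the calculation finds that the charge on O5 at the transition state of the amino member, -0.58 e, is more positive than that at the transition state of the methyl member, -0.66 e. Both charges are clearly negative, so on this measure the forecaster's picture of O5 as short of electrons, with positive character to share, does not hold. On the position of the saddle point, the transition state is central in both members. For the two sides of the step the calculation finds that the reaction energy in electronic energy at B3LYP-D3/TZVP in the gas phase (between the molecules of the two sides, each as the data set optimised it on its own) for the amino member, 14.4 kcal/mol, is higher than that for the methyl member, 12.2 kcal/mol.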